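What did the forecaster have in front of it? Only the drawing, `O=C(C(F)(F)F)/[CH:5]=[CH:7]/[CH2:4][O:6][CH:1]=[CH2:9]>>O=C(C(F)(F)F)[C@@H:5]([CH2:9][CH:1]=[O:6])[CH:7]=[CH2:4]`, the list of bonds that change, and the question. It had no energy, no length, no bond order. I start from the same place.

I read the reactant, `[CH2:9]=[CH:1][O:6][CH2:4]/[CH:7]=[CH:5]/C(=O)C(F)(F)F`. O6 links a vinyl group, C1 and C9, to the methylene C4. C4 is joined to C7, and C7 is doubly bonded to C5. C5 carries the trifluoroacetyl group. In the product, `[CH2:4]=[CH:7][C@H:5]([CH2:9][CH:1]=[O:6])C(=O)C(F)(F)F`, C5 is joined to C9 and O6 sits in an aldehyde. So the bookkeeping is clear. C9-C5 forms. O6-C4 breaks. C1-O6 rises to a double bond, and so does C4-C7. C9-C1 drops to a single bond, and so does C7-C5. The six reacting atoms make a ring of six at the transition state, in a chair, with the ketone s-cis.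

Now the forecast. The forecaster reasoned that the ketone on C5 would polarise the six-atom array. It thought the allyl part would take up developing negative charge while the enol ether part would push electrons in. On that reasoning it expected a barrier below that of an unsubstituted allyl vinyl ether. It expected no penalty from the chair or from the s-cis arrangement. For the geometry, the forecaster pictured a stretched carbon-oxygen bond and a forming carbon-carbon bond that would still be long. It thought the ketone should put the breaking slightly in front of the forming. It judged both changes to be about midway, so it expected a central transition state.

I go to the geometry before anything else. The bond that goes starts with O6-C4 measuring 1.41 Å at the reactant end of the path. At the saddle point the optimised structure has O6-C4 measuring 1.96 Å at the transition state. On this distance, the forecast of 1.95 Å for O6-C4 came out 0.01 Å too short, which counts as a hit. Next, the new bond. The same structure shows C9-C5 measuring 2.38 Å. The forecast of 2.25 Å for C9-C5 came out 0.13 Å too short, which counts as a hit. For reference, the path finishes with C9-C5 measuring 1.55 Å at the product end of the path.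

How far has each bond come? I need a convention here: bond orders are Wiberg bond orders in the IAO basis and charges are IAO charges, at B3LYP-D3(BJ)/def2-SVP. The saddle point carries an O6-C4 bond order of 0.40 at the transition state and a C9-C5 bond order of 0.29. In terms of progress, O6-C4 has made 58% of its change in bond order, and C9-C5 has made 30% of its change in bond order. Averaged, the two forming and breaking bonds have made 44% of their change in bond order on average. As to where the saddle point lies, the blind forecast that the transition state would be central holds: the saddle point is central. The four bonds that only shift their order come next. I find a C1-O6 bond order of 1.43 at the transition state and a C4-C7 bond order of 1.41. The other pair shows a C9-C1 bond order of 1.48 and a C7-C5 bond order of 1.46. On the course of the path, along the path the bonds change in one stage.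

Now the energies. One convention before them: energies are given in electronic energy with zero-point energy at ωB97M-V/def2-TZVP//B3LYP-D3(BJ)/def2-SVP in the gas phase, unless something else is named, and a barrier is counted from the reactant at its lowest located minimum. I take the overall balance as the opener. The rearrangement comes with a reaction energy of -15.0 kcal/mol in electronic energy with zero-point energy between the separate, relaxed molecules of the two sides at ωB97M-V/def2-TZVP//B3LYP-D3(BJ)/def2-SVP in the gas phase. What does a medium do to the climb? In the calculation, going from the gas phase to the SMD (solvation model based on density) continuum model of acetonitrile at B3LYP-D3(BJ)/def2-SVP, in electronic energy, moves the barrier, counted from the reactant at its lowest located minimum, by 0.4 kcal/mol, which counts as about the same. Then the climb itself. The geometry level alone gives a 27.8 kcal/mol barrier in electronic energy with zero-point energy above the reactant at its lowest located minimum at B3LYP-D3(BJ)/def2-SVP in the gas phase. The level I count on yields a 34.2 kcal/mol barrier in electronic energy with zero-point energy above the reactant at its lowest located minimum at ωB97M-V/def2-TZVP//B3LYP-D3(BJ)/def2-SVP in the gas phase. Against that number, the blind forecast of 25.0 kcal/mol for the barrier in electronic energy with zero-point energy above the reactant at its lowest located minimum at ωB97M-V/def2-TZVP//B3LYP-D3(BJ)/def2-SVP in the gas phase came out 9.2 kcal/mol too low.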